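`O=C1C[C@H:6]([CH3:3])[O:5]1`

What has to be made and broken here? Read the bonds C3-H6, C6-H6 and C3-C6 off the two sides of `O=C1C[C@H:6]([CH3:3])[O:5]1>>O=C1C[C-:6]=[O+:5]1.[CH4:3]`. A carbon-hydrogen bond forms, a carbon-carbon bond breaks, a carbon-hydrogen bond breaks and a carbon-oxygen single bond becomes a double bond: this pattern the step shares with the other members of its class, steps that start from one molecule, all from two public data sets, all recomputed at one level. The class takes in which changing bonds share an atom and leaves out all else in a structure; in size the members go up to 10 non-hydrogen atoms. What do you have on the left? One molecule, a four-membered lactone, whose ring runs through O5, C6, a methylene carbon and the carbonyl carbon. O5 is the ring oxygen of the ester group, bonded to the carbonyl carbon and to C6. C6 is a stereocentre, and it carries the methyl carbon C3, the hydrogen H6 and O5. And on the right? Two molecules, the ring fragment `O=C1C[C-:6]=[O+:5]1` and methane, `[CH4:3]`. Now take the changes one by one. C3-C6 breaks, which takes the methyl group off the ring. C6-H6 breaks, and C3-H6 forms. You can see that C3 starts with three hydrogens and ends with four. C6 stands in three of the four changing bonds, and C6-O5 rises to a double bond. What is new in the ring fragment? C6 now bears only its bonds to the methylene carbon and to O5, with a formal negative charge, and O5 bears a formal positive charge. At the saddle point, C3, C6 and H6 form a ring of three atoms, and O5 lies outside it. The two barriers told here count from the minimum at the reactant end of the path; in this class one molecule passes through the saddle point; all at B3LYP-D3(BJ)/def2-SVP, geometries and harmonic frequencies too, as an ideal gas at 298.15 K and 1 atm. From electronic to Gibbs free energy a barrier adds three changes: zero-point energy, thermal enthalpy, and entropy times minus the temperature. -6.3 kcal/mol: that is the correction of this step, whose barrier is 93.6 kcal/mol in electronic energy and 87.3 kcal/mol in free energy. The entropy term alone comes to -1.2 kcal/mol: a single molecule keeps its translation and nearly all its rotation on the way to the saddle point. Counted over 199 of the class's steps, the correction has a median of -4.2 kcal/mol; the middle four fifths reach from -6.1 kcal/mol to -3.2 kcal/mol; the step told here lies under that range. With 4.2 kcal/mol taken off, the electronic barrier met the barrier in free energy within 1.9 kcal/mol in at least four of five counted steps; the same serves for a further step of the class. Here: 93.6 kcal/mol less 4.2 kcal/mol leaves 89.4 kcal/mol, against 87.3 kcal/mol computed: 2.1 kcal/mol apart, outside the margin.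

How often such an estimate holds was counted on some computed cases of the class; for further cases it may hold less often.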